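Notes to self, reading the structures as drawn. The reactant is `CCOC(=O)[C:5]1=[CH:8][C:1](=O)[C@H:9]1F`. C5 carries the ethyl ester group, and C9 carries a fluorine and a hydrogen. C8 carries one hydrogen. C1 is the ring carbonyl carbon, with its oxygen as its only substituent. C9 is a stereocentre, and the drawing specifies its configuration.

The molecule has one four-membered ring. Going round it from the carbonyl carbon: C1, C8, C5, C9, and back to C1. The ring double bond lies between C5 and C8. The fluorine-bearing carbon therefore has the ring carbonyl carbon as one ring neighbour and the ester-bearing carbon as the other. The carbonyl of the ester group stands outside the ring, and the ester group keeps all its own bonds as drawn.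

The product is `CCOC(=O)/[C:5]([CH:8]=[C:1]=O)=[CH:9]\F`, an open-chain isomer of the reactant. Here is the change, all in this one step: C1-C9 breaks and the ring opens, C1-C8 rises to a double bond, C5-C9 rises to a double bond, and C8-C5 drops to a single bond.

Now the groups in the product. The chain runs from C9 through C5 and C8 to C1 and ends at the oxygen on C1. The ester group stays on C5, which is the branch point of the chain. The fluorine and the hydrogen stay on C9, at the opposite end of the chain from the oxygen. As drawn, the fluorine stands on the same side of the double bond at C9 as the ester group, and the hydrogen on C9 stands on the side of C8. C8 keeps its hydrogen and links C5 to C1.

30 reactions that we have computed ourselves make up a card of this reaction's class: each, as drawn, an electrocyclic ring opening of a cyclobutenone to a vinylketene, each with a path that joins its two ends; all of them start from a 4-fluorocyclobutenone with a group at position 3. A barrier counts from the minimum at the reactant end of the path; all energies are electronic, at ωB97M-V/def2-TZVP//B3LYP-D3(BJ)/def2-SVP in the gas phase. The card's median barrier is 26.0 kcal/mol, and eight of ten of its barriers lie between 24.6 kcal/mol and 38.5 kcal/mol. Tried on its own members, each left out in turn, the median of the others misses the calculated barrier by 3.0 kcal/mol on the mean; 77% of these estimates lie within two kcal/mol. Left out in its turn, this reaction is given 26.0 kcal/mol. The barrier from the calculation itself is 26.0 kcal/mol. Among the card's barriers this one lies inside the span that holds eight of ten. The estimate came out exactly right, to the tenth; the card's mean error is 3.0 kcal/mol. At the saddle point, C1-C9 measures 2.07 Å to 2.12 Å in eight of ten of the card's reactions, 2.10 Å by the card's estimate and 2.08 Å in the calculation. Judged by how far the bond changes have come, the transition state is central.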